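`Fc1ccccc1[C:5]#[N+:8][S-:7].CS[CH:6]=[CH2:2]>>CS[C@H:6]1[S:7][N:8]=[C:5](c2ccccc2F)[CH2:2]1`

`Fc1c(F)c(F)c([C:5]#[N+:8][S-:7])c(F)c1F.CS[CH:6]=[CH2:2]>>CS[C@@H:6]1[S:7][N:8]=[C:5](c2c(F)c(F)c(F)c(F)c2F)[CH2:2]1`

One class holds both reactions shown: taken from left to right as drawn, either one is a 1,3-dipolar cycloaddition of a nitrile sulfide to an alkene.

Same in both: the alkene partner, with a methylsulfanyl group on C6 and a methylene end at C2, and the three-atom chain C5, N8, S7 of the nitrile sulfide, drawn with a formal plus charge on N8 and a formal minus charge on S7. Each left-hand side is two separate molecules: the nitrile sulfide, with an aryl group on C5, and the alkene. Each right-hand side is one molecule with a five-membered ring, running C5, N8, S7, C6, C2 and back to C5.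

New on the right in both reactions: C5-C2 and S7-C6. No link between two atoms is cut, but C5-N8 is triple on the left and double on the right, and C2-C6 is double on the left and single on the right. The formal charges on N8 and S7 are absent on the right.

The one group changed is the aryl group on C5. The 2-fluorophenyl member has a single fluorine, on a ring carbon next to the one bonded to C5; the pentafluorophenyl member has fluorine on all five free ring carbons. On the left-hand side the group sits directly on C5, an atom whose bonds change. On the right-hand side it is still on C5, now a ring member bonded to N8 and C2. The fluorines themselves are further off, on the aryl ring.

Lower means further towards the negative; at 1.0 kcal/mol or less apart, two reaction energies are too close to call; either member's reaction energy is a difference between the separate, relaxed molecules of the two sides: right-hand side less left-hand side; the four reaction energies are computed at B3LYP-D3(BJ)/def2-SVP for the gas phase; neither kind of energy has structures of its own: structures and harmonic frequencies are those of B3LYP-D3(BJ)/def2-SVP; in the free energies the temperature is 298.15 K and each molecule is an ideal gas at 1 atm; two molecules end as one in both reactions: translation and rotation are given up for vibration, a loss of entropy that the free energy counts and the electronic energy does not.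

In electronic energy the 2-fluorophenyl member shows a reaction energy of -45.1 kcal/mol, the pentafluorophenyl member one of -46.4 kcal/mol, so that the pentafluorophenyl member lies 1.3 kcal/mol lower.

In free energy the reaction energy of the 2-fluorophenyl member is -27.7 kcal/mol and that of the pentafluorophenyl member -28.7 kcal/mol; with a difference of 1.0 kcal/mol no lower member is named.

The pentafluorophenyl member's reaction energy less the 2-fluorophenyl member's equals the energy of an exchange on paper, in which the pentafluorophenyl member's reaction runs forwards and the 2-fluorophenyl member's backwards.

The step from electronic energy to free energy changes the reaction energy of the 2-fluorophenyl member by +17.4 kcal/mol and that of the pentafluorophenyl member by +17.7 kcal/mol; the difference reads -1.3 kcal/mol in electronic energy and -1.0 kcal/mol in free energy and so changes by 0.3 kcal/mol.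

For 1,131 pairs from 621 reactions of the class, by size, reaction energies shift by 17.4 kcal/mol in the median and differences change by 0.7 kcal/mol; eight in ten differences change by no more than 1.4 kcal/mol; for the 879 pairs that can be ranked in electronic energy, the ranking in free energy is the same in 802, reversed in none and too close to call in 77; that count includes this pair.

Looking ahead to the next pair of this class, no correction is applied: the difference in electronic energy is taken over in free energy, and eight times out of ten that misses by 1.4 kcal/mol or less; the ranking is kept in 802 of 879 ranked pairs; for a single reaction energy the median shift is 17.4 kcal/mol, two times the difference's 0.7 kcal/mol or more; what is measured is the change of the kind of energy, not the error of the harmonic treatment.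

The rule, applied to this pair, misses by 0.3 kcal/mol, within the 1.4 kcal/mol allowed; and a ranking is possible in electronic energy (the pentafluorophenyl member lower) but not in free energy.

How often such an estimate holds was counted on some computed cases of the class; for further cases it may hold less often.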